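We start at the tert-butyl group of `[c:5]1([cH:3]c2ccccc2n[c:2]1Cl)-[c:8]1[n:4]c2n(ccs2)[c:6]1[NH:7]C(C)(C)C`, case A, walk from its quaternary carbon to N7, and step onto C6, a carbon of a five-membered ring fused to a thiazole through a shared nitrogen. From C6 we go to C8, and C8-C5 carries us out to a quinoline with its ring nitrogen beside C2. We make the same walk on `CC(Oc1ncc(CN[C:15]([NH:17][c:13]2[c:14]([n:19]o[c:11]2C)-[c:12]2[c:10]([Cl:9])cnc[c:16]2[Cl:18])=O)cc1)C`, case B, beginning at the isopropoxy group on a pyridine ring, then a methylene, a nitrogen, the urea carbon C15, and N17 with its H17. From N17 we land on C13 of an isoxazole, whose neighbour C11 bears a methyl group, and C14 beside C13 carries C12-C14 out to a dichloropyridine. The neural network potential OrbMol v2 provided both geometries and energies. Both walks end at a single bond from a five-membered ring to a six-membered ring, each ring aromatic. The step, each time, is a turn about the bond that joins two aromatic rings, by way of the flat form. We now read the neighbours of each axis off the drawings. Next to the axis of case A, C6 bears a nitrogen substituent, N4 is bare, C2 bears a chlorine and C3 bears a hydrogen. Of the four atoms beside the axis of case B, C10 bears a chlorine, C16 bears a chlorine, C13 bears a nitrogen substituent and N19 is bare. The five-membered sides read alike in the two drawings; the six-membered sides part company at C3 and C16 alone. We hold the fused ring of case A still and sweep the quinoline round. At the transition state C6 of case A faces C3 and N4 faces C2. The twist about C8-C5 of case A goes from about 50° in the first minimum to 11° at the transition state and to about 60° in the second minimum. On the edge where C6 of case A faces C3, the closest contact at the transition state is N7···H3 at 2.25 Å. Gas-phase electronic energy is meant, counted from the starting minimum. We write a 10.5 kcal/mol barrier for case A on the board. Each barrier comes from one starting conformer only. The step of case A ends 3.5 kcal/mol above its start. The potential approximates ωB97M-V/def2-TZVPD. Now we hold the isoxazole still and sweep the dichloropyridine round, watching both chlorines go by. Going through the plane brings C10 of case B past N19 and C16 past C13. The twist about C12-C14 of case B goes from about 65° in the first minimum to 5° at the transition state and to about 65° in the second minimum. At the transition state the torsion C10-C12-C14-C13 of case B comes to -178°. Where C10 of case B passes N19, the nearest approach is Cl9···N19 at 2.75 Å, and at the transition state, where C16 of case B meets C13, Cl18···H17 is down to 2.52 Å. At the transition state C12-C14 of case B comes to 1.50 Å; it is 1.48 Å in the first minimum and 1.48 Å in the second minimum. In the first minimum the angle C12-C14-N19 of case B is 121°, at the saddle point 115°, in the second minimum 121°. C13-N17 of case B turns as well on the way. We put a barrier of 18.8 kcal/mol for case B on the board, with a return barrier of case B of 16.0 kcal/mol beside it. The end of case B lies 2.8 kcal/mol above the start. One transition state was found per molecule, and others may exist. We set the two barriers side by side. Case A passes over a barrier 8.3 kcal/mol lower than that of case B. We walk back out along both drawings, past the axes, to the tert-butyl amine of case A and the urea arm of case B. The molecules differ in more than the groups beside the axis.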